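`CC[C:4]1=[C:2](Cl)[CH2:5][O:9][C:1](=O)[CH2:7]1`

An ethyl group sits on C4 and a chlorine atom on C2, and these two carbons are joined by the ring double bond of the reactant. Two methylene groups flank that double bond: C7 is attached to C4, and C5 is attached to C2. C5 is bonded to the ring oxygen O9, and C7 to the carbonyl carbon C1, which is also bonded to O9 and carries the second oxygen outside the ring. The step as drawn is `CC[C:4]1=[C:2](Cl)[CH2:5][O:9][C:1](=O)[CH2:7]1>>CC[C:4]([C:2](Cl)=[CH2:5])=[CH2:7].O=[C:1]=[O:9]`. As drawn, from left to right, this step is a retro-hetero-Diels-Alder loss of carbon dioxide from a 3,6-dihydro-2-pyranone to a diene.

The reactant `CC[C:4]1=[C:2](Cl)[CH2:5][O:9][C:1](=O)[CH2:7]1` has a ring of six atoms, read round as C4, C2, C5, O9, C1 and C7, and that ring contains an ester group made up of C1, its carbonyl oxygen and O9. Two bonds break: C7-C1, which joins a methylene carbon to the carbonyl carbon, and C5-O9, which joins the other methylene carbon to the ring oxygen. Every pair of atoms bonded in the products is already bonded in the reactant. C1 leaves with both of its oxygens as `O=[C:1]=[O:9]`, and in that molecule O9-C1 rises to a double bond. The four carbons C7, C4, C2 and C5 stay behind as the chain of the diene `[CH2:5]=[C:2](Cl)[C:4](=[CH2:7])CC`. In this chain C7-C4 rises to a double bond, C2-C5 rises to a double bond, and C4-C2 drops to a single bond. The ethyl group stays on C4 and the chlorine atom stays on C2, so both groups stand on the two inner carbons of the diene, one on each end of its central bond. C5 and C7 become the two methylene ends of the diene and carry hydrogens alone.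

How far a bond has come means the share that it has made of its change in Wiberg bond order between the path's two ends; energies are electronic, at B3LYP-D3(BJ)/def2-SVP, in the gas phase, counted from the minimum at the reactant end of the path. 39.9 kcal/mol is the barrier, +0.2 kcal/mol the reaction energy. The saddle point has C7-C1 at 1.75 Å (bond order 0.63) and C5-O9 at 2.20 Å (bond order 0.28). 52%: so far, on the mean, the two breaking bonds have come at the saddle point; over 409 steps of the class, computed alike, the median is 53%, and the middle eight tenths run from 50% to 56%: this step lies inside that span. These steps split at their median reaction energy, -0.4 kcal/mol: the half with the lower reaction energies has its saddle points at a median of 53%, the other half at 54%: within a point of each other: in this class the two halves do not part; this step is of the half with the higher reaction energies. Its class beside two others computed alike, in the order of their median reaction energies; each gives that median and the median of how far the bonds have come at the saddle points: a 1,3-dipolar cycloaddition of an azide to an alkyne, 145 steps: -66.6 kcal/mol, 22%; a 1,3-dipolar cycloaddition of an azimine to an alkene, 45 steps: -26.9 kcal/mol, 39%; this step's class, 409 steps: -0.4 kcal/mol, 53%. In 0 of every 100 steps of this step's class the bond that stands in C7-C1's place is further along at the saddle point than the one in C5-O9's, in 100 the other way round; in 0 the two are level or no call can be made; in this step C5-O9 is the further along. A next step of this step's class has 3 points to allow for around the class's median: eight of ten or more of its steps keep within that.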